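On seeing the two structures, the forecaster thought of a ring closure in which a three-atom unit adds across a carbon-carbon double bond. Which molecule is which has to be settled before anything else: partner A is `CC(=O)[CH:6]=[N+:1]=[N-:9]`, which bears N1, C6 and N9, and partner B is `[CH2:8]=[CH:4]N(C)C`, which bears C4 and C8. As drawn, C6 carries an acetyl group and C4 carries a dimethylamino group. The new bonds are C6-C8 and N9-C4, and the product `CC(=O)[C@@H]1C[C@@H](N(C)C)N=N1` holds a ring of five atoms.

The forecaster reasoned that the acetyl group would pull electron density out of the diazo unit. It reasoned that the dimethylamino group would push density onto the terminal carbon of the other molecule. The forecaster expected the filled orbital of the amine-bearing alkene to meet the empty orbital of the diazo unit, and it thought that this pairing should bring the carbon-carbon contact closer than the nitrogen-carbon contact at the saddle point. The forecaster argued that two such complementary partners should have a small orbital gap, so that the barrier should come out low. It also expected the acetyl group in its s-trans arrangement to stay clear of the incoming alkene. With both forming bonds pictured as still long, the forecaster concluded that the transition state should lie early on the path.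

What has to be known to test this? The geometry of the saddle point comes before any energy. How close have the two carbon atoms come? The optimised saddle point, whose reacting atoms form a ring of five atoms, has C6-C8 at 2.12 Å at the transition state. On that distance, the forecast of 2.15 Å for C6-C8 came out 0.03 Å too long, which counts as a hit. And the contact at the nitrogen end? Here the calculation finds N9-C4 at 2.36 Å. The forecast of 2.60 Å for N9-C4 came out 0.24 Å too long. For scale, the ring once closed shows C6-C8 at 1.54 Å at the product end of the path and N9-C4 at 1.51 Å.

A distance alone does not say how much bonding there is, and a second measure is needed. A word on terms: by bond order is meant the Wiberg bond order in the IAO basis, by charge the IAO charge, at B3LYP-D3(BJ)/def2-SVP. By that measure, C6-C8 has made 42% of its change in bond order at the transition state, and N9-C4 has made 30% of its change in bond order. The saddle point also has C8-C4 with a bond order of 1.44 and N1-N9 with a bond order of 2.20. Is there one event or several along the way? In the calculation, along the path the bonds change in one stage. Which way has charge moved between the two molecules? The computed answer is that partner B has given up 0.10 e of charge at the transition state. What of the two orbital gaps? As computed, the gap from the HOMO of partner A to the LUMO of partner B at B3LYP-D3(BJ)/def2-SVP, 7.9 eV, is larger than the gap from the HOMO of partner B to the LUMO of partner A at B3LYP-D3(BJ)/def2-SVP, 3.1 eV. Where on the path does the saddle point then stand? On average the two forming bonds stand at 36% of their change in bond order at the transition state, and the blind forecast that the transition state would be early holds: this is an early transition state.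

Only the energies remain, and an energy means nothing until its reference is fixed. The convention is this: barriers are counted from the complex of the two partners; unless something else is named they are given in electronic energy, in the gas phase, at ωB97M-V/def2-TZVP//B3LYP-D3(BJ)/def2-SVP. How does the closed ring compare with the starting complex? The path ends with a reaction energy in electronic energy between the minima at the two ends of the path at ωB97M-V/def2-TZVP//B3LYP-D3(BJ)/def2-SVP in the gas phase that comes to -23.1 kcal/mol. How high is the climb to the saddle point? The calculation gives a barrier of 27.4 kcal/mol in electronic energy above the complex of the two partners at ωB97M-V/def2-TZVP//B3LYP-D3(BJ)/def2-SVP in the gas phase. Set against that number, the blind forecast of 13.0 kcal/mol for the barrier in electronic energy above the complex of the two partners at ωB97M-V/def2-TZVP//B3LYP-D3(BJ)/def2-SVP in the gas phase came out 14.4 kcal/mol too low.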